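Exam question: which bonds change in the step `Br[C:4]([CH:8]=[CH2:3])=[CH2:9].C[C:5](C1CC1)=[S:1]>>C[C@@:5]1(C2CC2)[CH2:9][C:4](Br)=[CH:8][CH2:3][S:1]1`, and what does each reacting atom bear in the product? The diene `[CH2:3]=[CH:8][C:4](=[CH2:9])Br` carries a bromine atom on C4, one of its two inner carbons, and C4 stands directly beside the methylene end C9. The other inner carbon, C8, bears one hydrogen and stands beside the second methylene end, C3. In the partner `C[C:5](=[S:1])C1CC1`, C5 carries a methyl group and a cyclopropyl group and is doubly bonded to S1, which bears nothing else.

As drawn, from left to right, this step is a hetero-Diels-Alder reaction of a diene with a thiocarbonyl compound.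

Two bonds form: C9-C5 joins one diene end to the thiocarbonyl carbon, and C3-S1 joins the other diene end to sulfur. Within the diene, C9-C4 drops to a single bond and C8-C3 drops to a single bond, while C4-C8 rises to a double bond. C5-S1 drops to a single bond. The product `C[C@@:5]1(C2CC2)[CH2:9][C:4](Br)=[CH:8][CH2:3][S:1]1` has a new six-membered ring of S1 and five carbons, in which C5 is now a stereocentre bearing the methyl group, the cyclopropyl group, C9 and S1, and C4 bears bromine on the ring's double bond.

The class here is one where two molecules meet at the saddle point; the barriers stand above the separated molecules, and B3LYP-D3(BJ)/def2-SVP supplied energies, geometries and harmonic frequencies, for ideal gases at 298.15 K, 1 atm each. To reach a free energy of activation the electronic barrier is corrected for zero-point energy, for thermal enthalpy and, through minus the temperature times its change, for entropy. On this step a correction of +15.0 kcal/mol links the electronic barrier, 8.0 kcal/mol, to the barrier in free energy, 23.0 kcal/mol. +14.1 kcal/mol is the entropy term by itself: where two molecules moved and turned freely, one unit does so at the saddle point, and the rest has become vibration. 148 of this class's steps give a median correction of +14.7 kcal/mol; their middle four fifths span +13.8 kcal/mol to +15.8 kcal/mol; the step told here lies inside that range. The electronic barrier of a further step, raised by 14.7 kcal/mol, estimates the barrier in free energy; the margin, 1.1 kcal/mol, was enough for at least four in five counted steps. Checked on this step itself: 22.7 kcal/mol from the rule, 23.0 kcal/mol from the calculation, a distance of 0.3 kcal/mol, inside the margin.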